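Notes to self on what "the barrier" means for this cycloaddition. The two partners are `[CH2:5]=[N+:4]=[N-:6]` and `CC(=O)N(C)[C:1](C)=[CH2:8]`. C5 is the methylene end of the three-atom unit, N4 sits in the middle and N6 is the terminal nitrogen. On the alkene, C1 carries a methyl group and the amide nitrogen, which itself bears a methyl and an acetyl group. C8 is a plain methylene end. C5-C1 forms and N6-C8 forms, and the reacting atoms make a ring of five atoms at the saddle point. The product is `CC(=O)N(C)[C@@:1]1(C)[CH2:5][N:4]=[N:6][CH2:8]1`, where C1 has four non-hydrogen neighbours.

The forecaster reasoned that C5 should seek C1, the alkene carbon it pictured as the positive end of the double bond. It reasoned that the approach to C1 would be hampered by the methyl group and the amide nitrogen. The forecaster thought that the acetyl group would draw off part of the nitrogen lone pair, so that the alkene should get little electronic help. The barrier was therefore expected to lie somewhat above that of a simple terminal alkene. For the reaction energy, the forecaster argued that swapping two pi bonds for two sigma bonds should release a lot of energy. It assumed that the quaternary carbon and the lost enamide conjugation would take a little of that back.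

Convention for everything below: barriers are counted from the separated molecules; unless something else is named they are given in electronic energy, in the gas phase, at ωB97M-V/def2-TZVP//B3LYP-D3(BJ)/def2-SVP. With that fixed, the saddle point stands for a 22.7 kcal/mol barrier in electronic energy above the separated molecules at ωB97M-V/def2-TZVP//B3LYP-D3(BJ)/def2-SVP in the gas phase. On the height: the blind forecast of 15.0 kcal/mol for the barrier in electronic energy above the separated molecules at ωB97M-V/def2-TZVP//B3LYP-D3(BJ)/def2-SVP in the gas phase was 7.7 kcal/mol too low. The product side gives a reaction energy in electronic energy between the separate, relaxed molecules of the two sides at ωB97M-V/def2-TZVP//B3LYP-D3(BJ)/def2-SVP in the gas phase that comes to -35.1 kcal/mol. The blind forecast of -40.0 kcal/mol for the reaction energy in electronic energy between the separate, relaxed molecules of the two sides at ωB97M-V/def2-TZVP//B3LYP-D3(BJ)/def2-SVP in the gas phase was 4.9 kcal/mol too low.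

Now the kinds of energy. Zero-point energy is the vibrational energy that a molecule keeps even in its lowest quantum state. Including it gives a 24.9 kcal/mol barrier in electronic energy with zero-point energy above the separated molecules at ωB97M-V/def2-TZVP//B3LYP-D3(BJ)/def2-SVP in the gas phase. The enthalpy version is a 23.7 kcal/mol barrier in enthalpy above the separated molecules at ωB97M-V/def2-TZVP//B3LYP-D3(BJ)/def2-SVP in the gas phase. Next in line is a 37.6 kcal/mol barrier in free energy (harmonic, 1 atm) above the separated molecules at ωB97M-V/def2-TZVP//B3LYP-D3(BJ)/def2-SVP in the gas phase. Treating the low modes differently leaves a 37.5 kcal/mol barrier in free energy (low modes after Grimme, 1 atm) above the separated molecules at ωB97M-V/def2-TZVP//B3LYP-D3(BJ)/def2-SVP in the gas phase. With the other standard state I get a 35.7 kcal/mol barrier in free energy (low modes after Grimme, 1 M) above the separated molecules at ωB97M-V/def2-TZVP//B3LYP-D3(BJ)/def2-SVP in the gas phase.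

Then the level of theory, same geometries throughout: on the geometries optimised at B3LYP-D3(BJ)/def2-SVP, the saddle point's and those of the minima on both sides, the barrier in electronic energy above the separated molecules in the gas phase comes to 19.3 kcal/mol at B3LYP-D3(BJ)/def2-SVP, 19.6 kcal/mol at M06-2X/6-31G(d), 24.0 kcal/mol at M06-2X/def2-TZVP, 20.3 kcal/mol at PBE0-D3(BJ)/def2-TZVP and 22.7 kcal/mol at ωB97M-V/def2-TZVP. Against the geometry's own level, in electronic energy in the gas phase, the change from B3LYP-D3(BJ)/def2-SVP to M06-2X/def2-TZVP//B3LYP-D3(BJ)/def2-SVP raises the barrier, counted from the separated molecules, by 4.6 kcal/mol. For the other triple-zeta hybrid, in electronic energy in the gas phase, the change from B3LYP-D3(BJ)/def2-SVP to PBE0-D3(BJ)/def2-TZVP//B3LYP-D3(BJ)/def2-SVP moves the barrier, counted from the separated molecules, by 0.9 kcal/mol, which counts as about the same.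

Solvent models come at the end. For acetonitrile, going from the gas phase to the SMD (solvation model based on density) continuum model of acetonitrile at B3LYP-D3(BJ)/def2-SVP, in electronic energy, moves the barrier, counted from the separated molecules, by 0.9 kcal/mol, which counts as about the same. For toluene, going from the gas phase to the SMD (solvation model based on density) continuum model of toluene at B3LYP-D3(BJ)/def2-SVP, in electronic energy, moves the barrier, counted from the separated molecules, by 0.5 kcal/mol, which counts as about the same.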